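`CO[c:7]1o[cH:1][cH:2][cH:6]1.C/[CH:4]=[CH:5]/C=O`

Student: I keep finding different values for the barrier of this cycloaddition; which of them is the barrier?

Tutor: Start with the bonds. C7-C5 forms and C1-C4 forms, joining `CO[c:7]1[cH:6][cH:2][cH:1]o1` to `C/[CH:4]=[CH:5]/C=O`. Inside the furan, C7-C6 drops to a single bond and C2-C1 drops to a single bond, while C6-C2 rises to a double bond. In the aldehyde partner, C5-C4 drops to a single bond. The reacting atoms form a ring of six atoms at the transition state, which is exo, and the product is `CO[C@]12C=C[C@H](O1)[C@@H](C)[C@@H]2C=O`.

There is one saddle point, yet two things are open whenever somebody quotes its height. Which kind of energy is meant? From which starting point is the climb counted?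

A convention comes before any value: barriers are counted from the separated molecules; unless something else is named they are given in electronic energy, in the gas phase, at ωB97M-V/def2-TZVP//B3LYP-D3(BJ)/def2-SVP. For this saddle point the calculation gives a barrier in electronic energy above the separated molecules at ωB97M-V/def2-TZVP//B3LYP-D3(BJ)/def2-SVP in the gas phase that comes to 16.6 kcal/mol.

Now walk through the kinds of energy. As a start, going from electronic energy to electronic energy with zero-point energy at B3LYP-D3(BJ)/def2-SVP in the gas phase raises the barrier, counted from the separated molecules, by 1.5 kcal/mol. Next, going from electronic energy to enthalpy at B3LYP-D3(BJ)/def2-SVP in the gas phase moves the barrier, counted from the separated molecules, by 0.8 kcal/mol, which counts as about the same. The step to free energy is another matter: going from electronic energy to free energy (harmonic, 1 atm) at B3LYP-D3(BJ)/def2-SVP in the gas phase raises the barrier, counted from the separated molecules, by 14.9 kcal/mol. With the single-point energies this appears as a barrier in free energy (harmonic, 1 atm) above the separated molecules at ωB97M-V/def2-TZVP//B3LYP-D3(BJ)/def2-SVP in the gas phase that comes to 31.5 kcal/mol. How are the low modes handled? With the other treatment one obtains a barrier in free energy (low modes after Grimme, 1 atm) above the separated molecules at ωB97M-V/def2-TZVP//B3LYP-D3(BJ)/def2-SVP in the gas phase that comes to 31.8 kcal/mol. Then comes the standard state. The standard state of a free energy for dissolved species is the reference concentration at which every species is taken, by custom one mole per litre, whereas a gas is referred to a pressure of one atmosphere. Referred to that concentration, the computed value is a barrier in free energy (harmonic, 1 M) above the separated molecules at ωB97M-V/def2-TZVP//B3LYP-D3(BJ)/def2-SVP in the gas phase that comes to 29.6 kcal/mol.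

What about the starting point of the count? Two molecules meet here, and there is a second place from which to begin. From there the climb amounts to a barrier in electronic energy above the complex of the two partners at ωB97M-V/def2-TZVP//B3LYP-D3(BJ)/def2-SVP in the gas phase that comes to 19.6 kcal/mol. In free energy the same zero yields a barrier in free energy (harmonic, 1 atm) above the complex of the two partners at ωB97M-V/def2-TZVP//B3LYP-D3(BJ)/def2-SVP in the gas phase that comes to 23.7 kcal/mol. How far apart do the two zeros lie at the level of the geometry? There, counted from the complex of the two partners the barrier in electronic energy at B3LYP-D3(BJ)/def2-SVP in the gas phase is 6.1 kcal/mol higher than counted from the separated molecules. One caution: in a basis of this size each partner borrows the other's basis functions once the two are close, which lowers the complex and the transition state by a few kcal/mol against the separated molecules (basis-set superposition).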